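`[H]/[N:7]=[C:3](\C)[N:4](N)[C:9](=C)C`

C9-N7 has to form and N4-C9 has to break, and this is the reaction that asks for both: `[H]/[N:7]=[C:3](\C)[N:4](N)[C:9](=C)C>>C=[C:9](C)[NH:7]/[C:3](C)=[N:4]/N`. Sorted by what happens to the bonds, this step stands with steps that start from one molecule, from two public data sets, recomputed alike, in which likewise a carbon-nitrogen bond forms, a carbon-nitrogen bond breaks, a carbon-nitrogen single bond becomes a double bond and a carbon-nitrogen double bond becomes a single bond. The sorting looks at the changing bonds and at which of them share an atom, at nothing beyond in the molecule; the members hold up to 9 non-hydrogen atoms.

What are you looking at on the left? The reactant is a single open-chain molecule, an amidine. Its amidine carbon, C3, bears a methyl group, a double bond to N7 and a single bond to N4. N7 carries one hydrogen. N4 has three neighbours: C3, C9 and the nitrogen of an amino group. And C9? It is the inner carbon of an isopropenyl group, and it bears a methyl group and a double bond to a methylene end.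

What else has to change besides the two bonds you began with? C3-N7 drops to a single bond, and N4-C3 rises to a double bond. How large is the ring at the saddle point? The reacting atoms C9, N7, C3 and N4 form a ring of four atoms there.

What is new in the product? N7 bears the isopropenyl group beside its hydrogen, and N4, now doubly bonded to C3, bears the amino group alone.

Counted from the minimum at the reactant end of the path: electronic energies, gas phase, geometries from B3LYP-D3(BJ)/def2-SVP throughout. At B3LYP-D3(BJ)/def2-SVP this step's barrier is 53.8 kcal/mol, at ωB97M-V/def2-TZVP 55.1 kcal/mol: a move by +1.3 kcal/mol. The 83 steps of its class computed alike show -0.6 kcal/mol in the median for that change, eight of ten between -2.2 kcal/mol and +4.5 kcal/mol: this step lies inside that span. A median move of -0.6 kcal/mol is less than the scatter around it: the allowance counts for more than the median; what carries over to a next step computed alike is the barrier at B3LYP-D3(BJ)/def2-SVP plus the class's median, with an allowance of 5.1 kcal/mol, as an estimate of the barrier at ωB97M-V/def2-TZVP: in the class itself that held for eight of ten or more of the steps. This step's own two misses: 1.3 kcal/mol with nothing added, 1.9 kcal/mol with the median added (53.2 kcal/mol against 55.1 kcal/mol); the second is within the allowance; for this one step adding the median widens the miss. The 83 steps counted include this step.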